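On seeing the two structures, the forecaster thought of a cycloaddition in which the carbon-carbon double bond of one molecule would add across the carbon-oxygen double bond of the other. Let me name the players for you: partner A is `C/[CH:6]=[CH:4]\N`, which bears C4 and C6, and partner B is `N=[C:7]=[O:8]`, which bears C7 and O8. As drawn, C4 carries the amino group and C6 the methyl group. Two bonds form, C4-C7 and C6-O8, and the product `[H]/N=C1/OC(C)C1N` holds a ring of four atoms.

How did the reasoning go on from there? The forecaster judged the electronic pairing to be poor. It reasoned that the amino group would push electron density through the double bond onto C6, so that C6 should be the nucleophilic carbon. The forecaster argued that the path pairs C4 with the electrophilic C7 anyway, so that any positive character would have to sit on C6 with only a methyl group to help. O8 was thought to be a weak nucleophile toward such a carbon. The forecaster concluded that this pairing would take away the stabilisation that charge separation could offer, and that a cramped ring of four reacting atoms would add to the cost. A high barrier was therefore expected.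

What about the look of the saddle point? The forecaster reasoned that neither new bond would have a strong head start. It thought that C4-C7 should be somewhat more advanced than C6-O8, since C7 would be the most electrophilic atom present. The forecaster pictured a structure roughly midway between the reactants and the ring, and its guess for the position was central.

Now you can turn to the calculation, geometry first. The optimised saddle point has C4-C7 at 1.78 Å at the transition state. For this carbon-carbon contact, the forecast of 2.02 Å for C4-C7 came out 0.24 Å too long. The second contact appears as C6-O8 at 2.17 Å. The forecast of 2.10 Å for C6-O8 came out 0.07 Å too short, which counts as a hit.

How far along are these bonds? A word on terms before you read on: by bond order is meant the Wiberg bond order in the IAO basis, by charge the IAO charge, at B3LYP-D3(BJ)/def2-SVP. In the calculation C4-C7 has made 62% of its change in bond order at the transition state, while C6-O8 has made 22% of its change in bond order. That gives C4-C7 a larger head start than the forecaster expected. Over the pair, the two forming bonds have made 42% of their change in bond order on average. On the position along the path, the blind forecast that the transition state would be central holds: this is a central transition state.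

And how high is the climb? You need the convention here: unless something else is named, an energy here is an electronic energy at M06-2X/def2-TZVP on geometries from B3LYP-D3(BJ)/def2-SVP in the gas phase, and a barrier is counted from the separated molecules. The computed climb comes out as a barrier of 57.0 kcal/mol in electronic energy above the separated molecules at M06-2X/def2-TZVP//B3LYP-D3(BJ)/def2-SVP in the gas phase. Set against that number, the blind forecast of 34.0 kcal/mol for the barrier in electronic energy above the separated molecules at M06-2X/def2-TZVP//B3LYP-D3(BJ)/def2-SVP in the gas phase came out 23.0 kcal/mol too low.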